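Student: In this rearrangement of a hexadiene with an isopropyl group, where along the path do the two carbon-carbon bonds trade places, and how high is the barrier?

Tutor: Let us begin with what can be read off the drawing. The reactant is `CC(C)[C@@H:3]([CH2:4][CH:8]=[CH2:1])[CH:9]=[CH2:6]`. C3 is the stereocentre, and it carries three carbon groups: the isopropyl group, the vinyl group made of C9 and C6, and the methylene C4. C4 is joined to C8, and C8 is double-bonded to the terminal methylene C1. So two terminal alkenes hang on the central single bond C4-C3. The product is `CC(C)/[CH:3]=[CH:9]/[CH2:6][CH2:1][CH:8]=[CH2:4]`. Comparing the two drawings, C4-C3 breaks and C1-C6 forms. C3-C9 rises to a double bond, and so does C8-C4. C9-C6 drops to a single bond, and C1-C8 drops to a single bond. The six reacting atoms make a ring of six in the transition state, and its shape is a chair. The isopropyl group stays on C3 throughout and ends up on the new internal alkene.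

What would one expect from the structures alone? The forecaster reasoned that the bond changes of such a shift are coupled, so that the whole path should run as one continuous event. The forecaster thought that the isopropyl group on C3 would weaken the breaking bond a little, so it expected a barrier slightly under that of an unsubstituted diene. The forecaster argued that alkyl substitution at the breaking bond should encourage cleavage, so C4-C3 was expected to change before C1-C6. The forecaster judged that reactant and product are both dienes of the same kind and should lie close in energy, so the transition state was expected near the middle of the path.

Now we walk the path. Two conventions come in here: what follows is electronic energy at B3LYP-D3(BJ)/def2-SVP in the gas phase wherever nothing else is named, with each barrier counted from the minimum at the reactant end of the path, and by bond order is meant the Wiberg bond order in the IAO basis. Look at the two sigma bonds near the reactant end of the stretch: at 1% of the stretch of the path in which the bonds change the electronic energy at B3LYP-D3(BJ)/def2-SVP in the gas phase is 10.5 kcal/mol above the minimum at the reactant end of the path, with C1-C6 at 2.62 Å (bond order 0.05), C4-C3 at 1.61 Å (0.92). Next, ask where the top of the path lies: the transition state comes at 49% of the stretch of the path in which the bonds change. The calculation gives there a 31.3 kcal/mol barrier in electronic energy above the minimum at the reactant end of the path at B3LYP-D3(BJ)/def2-SVP in the gas phase. On the same geometries a second method gives a 37.6 kcal/mol barrier in electronic energy above the minimum at the reactant end of the path at ωB97M-V/def2-TZVP//B3LYP-D3(BJ)/def2-SVP in the gas phase. As for the height, the blind forecast of 31.0 kcal/mol for the barrier in electronic energy above the minimum at the reactant end of the path at B3LYP-D3(BJ)/def2-SVP in the gas phase came out 0.3 kcal/mol too low, which counts as a hit. On the place of the top, the blind forecast that the transition state would be central holds: judged by how far the bond changes have come, the transition state is central.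

Then keep your eye on the same two bonds toward the product end: at 98% of the stretch of the path in which the bonds change the electronic energy at B3LYP-D3(BJ)/def2-SVP in the gas phase is 9.9 kcal/mol above the minimum at the reactant end of the path, with C1-C6 at 1.59 Å (bond order 0.94), C4-C3 at 2.56 Å (0.06). How many stages does the path have? Here the blind forecast that the path would run in one stage holds: the path runs in one stage. That leaves the sequence of the two sigma bonds. The calculation finds that C4-C3 is half changed at 48% of the stretch of the path in which the bonds change, and that C1-C6 is half changed at 52% of that stretch. On the sequence: the blind forecast that C4-C3 would change before C1-C6 along the path stays open: the calculation does not settle it.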